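Take the bonds that have to be made and broken, and read them off the reaction: `C[C@H]1[C@H]([N+](=O)[O-])[C@@H:6]2[CH:5]=[CH:9][C@H:4]1[C:2](=O)[O:1]2>>O=[C:2]=[O:1].C[C@H]1[C@H]([N+](=O)[O-])[CH:6]=[CH:5][CH:9]=[CH:4]1`. As drawn, from left to right, this step is a retro-Diels-Alder loss of carbon dioxide from the bicyclic adduct of a 2-pyrone and an alkene. What does the reactant look like? It is a bicycle with two bridgehead carbons, C4 and C6, and three bridges run between them. One bridge is the double bond between C5 and C9, with C5 on C6 and C9 on C4. The second bridge is C2 and O1: C2 is a carbonyl carbon bound to C4, and O1 is the ring oxygen bound to C6. The third bridge is two saturated carbons; the one on C6 bears a nitro group, and the one on C4 bears a methyl group. Which bonds go? C4-C2 breaks and C6-O1 breaks, and the second bridge leaves as carbon dioxide, in which O1-C2 rises to a double bond. Which bonds are made? None between new partners. What is new is a six-membered carbon ring with two double bonds: C4-C9 rises to a double bond, C5-C6 rises to a double bond, and C9-C5 drops to a single bond. On geometries from B3LYP-D3(BJ)/def2-SVP throughout: electronic energies in the gas phase, with barriers from the reactant at its lowest located minimum. At M06-2X/def2-TZVP this step's barrier is 40.2 kcal/mol, at ωB97M-V/def2-TZVP 39.5 kcal/mol: a move by -0.7 kcal/mol. For that change the class's median is -0.5 kcal/mol over 244 steps computed alike; eight of ten lie between -0.7 kcal/mol and -0.2 kcal/mol; this step lies at the lower edge of that span. With the median of the class added, the barrier at M06-2X/def2-TZVP met the one at ωB97M-V/def2-TZVP within 0.3 kcal/mol in eight of ten or more of the counted steps; the same sum and allowance serve for a next step computed alike. With nothing added this step's barriers at M06-2X/def2-TZVP and at ωB97M-V/def2-TZVP lie 0.7 kcal/mol apart; the sum with the median, 39.7 kcal/mol, is 0.2 kcal/mol off, within the allowance. This step does not belong to the 244 steps counted.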